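Let us start with what stands on the board. The reactant is `COC(OC)/[CH:8]=[CH:5]/[O:9][CH2:7][CH:3]=[CH2:1]`. O9 is an ether oxygen between two unsaturated arms. On one side it holds the methylene C7, which carries the vinyl pair C3 and C1, with C1 as the open end. On the other side it is bonded to C5, and C5 is double-bonded to C8. Next to C8 sits a carbon bearing two methoxy groups, and that carbon keeps both of them in the product, `COC(OC)[C@@H:8]([CH2:1][CH:3]=[CH2:7])[CH:5]=[O:9]`.

Now we read the changes off the two drawings. C8-C1 forms. O9-C7 breaks. C5-O9 rises to a double bond, and we end with an aldehyde at C5. C7-C3 rises to a double bond. C8-C5 drops to a single bond, and C3-C1 drops to a single bond. The allyl arm is therefore turned end for end: it leaves oxygen at C7 and arrives on carbon at C1. C8 becomes a stereocentre that holds the allyl group, the aldehyde carbon and the carbon with the two methoxy groups.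

At the saddle point the reacting atoms C1, C3, C7, O9, C5 and C8 form a ring of six atoms, and the optimised structure has it as a chair. The saddle point and the minima on both sides were optimised at B3LYP-D3(BJ)/def2-SVP; the two other levels enter as single points on those geometries.

What do we want to know? How high is the barrier at the geometry's own level? What does each of the two other levels give for it? And how large is each shift against the geometry's own level?

A word on bookkeeping before any energy: what follows is electronic energy at B3LYP-D3(BJ)/def2-SVP in the gas phase wherever nothing else is named, with each barrier counted from the reactant at its lowest located minimum.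

For the climb to the chair, on the geometries optimised at B3LYP-D3(BJ)/def2-SVP, the saddle point's and those of the minima on both sides, the barrier in electronic energy above the reactant at its lowest located minimum in the gas phase comes to 26.2 kcal/mol at B3LYP-D3(BJ)/def2-SVP, 31.0 kcal/mol at M06-2X/6-311+G(d,p) and 30.7 kcal/mol at M06-2X/6-31G(d).

Next, the reaction energies. We find a -17.5 kcal/mol reaction energy in electronic energy between the separate, relaxed molecules of the two sides at B3LYP-D3(BJ)/def2-SVP in the gas phase. Beside it the calculation gives a -17.0 kcal/mol reaction energy in electronic energy between the separate, relaxed molecules of the two sides at M06-2X/6-311+G(d,p)//B3LYP-D3(BJ)/def2-SVP in the gas phase. Then we have a -16.9 kcal/mol reaction energy in electronic energy between the separate, relaxed molecules of the two sides at M06-2X/6-31G(d)//B3LYP-D3(BJ)/def2-SVP in the gas phase.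

That leaves the shifts, in the same order. For one, going from B3LYP-D3(BJ)/def2-SVP to M06-2X/6-311+G(d,p)//B3LYP-D3(BJ)/def2-SVP, in electronic energy in the gas phase, raises the barrier, counted from the reactant at its lowest located minimum, by 4.8 kcal/mol. For the other, going from B3LYP-D3(BJ)/def2-SVP to M06-2X/6-31G(d)//B3LYP-D3(BJ)/def2-SVP, in electronic energy in the gas phase, raises the barrier, counted from the reactant at its lowest located minimum, by 4.5 kcal/mol.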